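`[CH:7]#[N+:1][CH2-:6].COC[CH:4]=[CH2:5]`

Notes to self, reading the drawing from the substituents inward. The one group on any reacting atom is the methoxymethyl group, and it sits on C4 of `COC[CH:4]=[CH2:5]`. C4 is the inner carbon of the terminal double bond and carries one hydrogen plus that group, while C5 at the other end is a bare methylene end with two hydrogens. The ether oxygen stands one carbon away from C4, with a methyl group on its other side.

The other molecule, `[CH:7]#[N+:1][CH2-:6]`, has no substituents at all. It is a chain of three heavy atoms. C7, a carbon with one hydrogen, is triple-bonded to N1, and N1 carries the formal positive charge. C6, a methylene carbon, is bonded to N1 on the other side and carries the formal negative charge. The two ends of this chain are C7 and C6, and those are the atoms that meet the double bond.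

At those atoms, C7-C4 forms, joining the end carbon with one hydrogen to the substituted carbon of the double bond. C6-C5 forms in the same step, joining the two methylene carbons, and C4-C5 drops to a single bond.

The product is `COC[C@H:4]1[CH:7]=[N:1][CH2:6][CH2:5]1`. It has a five-membered ring of four carbons and one nitrogen. Going round it gives C4, C7, N1, C6, C5 and back to C4. C7 and N1 are now joined by a double bond, C7 keeps its one hydrogen, and the formal charges are gone. C5 and C6 are neighbouring methylene carbons of the ring, with C6 bonded to N1. The methoxymethyl group stays on C4, which is now a saturated ring carbon drawn as a stereocentre, directly bonded to C7. The ether oxygen and its methyl group stay outside the ring, on that side chain.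

This reaction's class has a card, which rests on 36 reactions of our own computing; each is, as drawn, a 1,3-dipolar cycloaddition of a nitrile ylide to an alkene, and has a path that joins its two ends; all of them are computed here along the path that bonds the substituted carbon of the alkene to the nitrile carbon of the dipole, and pair a nitrile ylide with a 1,1-disubstituted alkene or a monosubstituted alkene. Energies are electronic energies at ωB97M-V/def2-TZVP//B3LYP-D3(BJ)/def2-SVP in the gas phase; a barrier counts from the separated molecules. From 0.2 kcal/mol to 10.2 kcal/mol run the middle eight tenths of the card's barriers; the median of all is 4.7 kcal/mol. With each member left out in turn, the median of the others misses its barrier by 3.7 kcal/mol on the mean and comes within two kcal/mol for 22% of them. The card's estimate for this reaction, made without it, comes to 4.6 kcal/mol. The barrier from the calculation itself is 6.8 kcal/mol. That lies inside the span of the card's middle eight tenths. The estimate is 2.2 kcal/mol too low; this miss is smaller than the card's mean error, 3.7 kcal/mol. At the saddle point, C7-C4: between 2.39 Å and 2.56 Å in eight of ten of the card's reactions, 2.48 Å by the card's estimate, 2.42 Å in the calculation; C6-C5: between 2.36 Å and 2.51 Å in eight of ten of the card's reactions, 2.44 Å by the card's estimate, 2.46 Å in the calculation. By how far its bonds have changed, this is an early transition state.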